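In `C[CH2:6][OH:3].CCO[C@@H](C)[CH:7]=[O:4]>>C[CH:6]=[O:3].CCO[C@@H](C)[CH2:7][OH:4]`, the bonds H6-C7 and H3-O4 have to be made, and the bonds H6-C6 and O3-H3 have to be broken. H6 passes from C6 to C7, and H3 passes from O3 to O4. C6-O3 rises to a double bond and C7-O4 drops to a single bond. The carbon that carries the ethoxy group, next to C7, takes part in none of these bonds. As drawn, from left to right, this step is an uncatalysed transfer of two hydrogens from an alcohol to a carbonyl group.

Two things are open. How high is the barrier at the level where the structures were found, and how far does the number differ at other levels?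

The saddle point and the minima on both sides were optimised at B3LYP-D3(BJ)/def2-SVP, in gas phase. What follows is electronic energy at B3LYP-D3(BJ)/def2-SVP in the gas phase, with each barrier counted from the separated molecules, wherever nothing else is named. For this exchange of two bonds for two bonds, the calculation gives a 16.9 kcal/mol barrier at B3LYP-D3(BJ)/def2-SVP in the gas phase, in electronic energy, above the separated molecules. The step as a whole comes with a reaction energy of -4.7 kcal/mol at B3LYP-D3(BJ)/def2-SVP in the gas phase, in electronic energy, between the separate, relaxed molecules of the two sides.

Every other level here is a single point on these optimised structures. How high is the barrier at B3LYP/6-31G(d), and what reaction energy goes with it? The saddle point now stands at a 25.6 kcal/mol barrier at B3LYP/6-31G(d)//B3LYP-D3(BJ)/def2-SVP in the gas phase, in electronic energy, above the separated molecules. With B3LYP-D3(BJ)/def2-SVP as the reference, B3LYP/6-31G(d)//B3LYP-D3(BJ)/def2-SVP gives a barrier, counted from the separated molecules, that is 8.7 kcal/mol higher, in electronic energy in the gas phase. The two sides of the step are separated by a reaction energy of -4.3 kcal/mol at B3LYP/6-31G(d)//B3LYP-D3(BJ)/def2-SVP in the gas phase, in electronic energy, between the separate, relaxed molecules of the two sides.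

What does PBE0-D3(BJ)/def2-TZVP give for the same two quantities? This single point yields an 18.5 kcal/mol barrier at PBE0-D3(BJ)/def2-TZVP//B3LYP-D3(BJ)/def2-SVP in the gas phase, in electronic energy, above the separated molecules. With B3LYP-D3(BJ)/def2-SVP as the reference, PBE0-D3(BJ)/def2-TZVP//B3LYP-D3(BJ)/def2-SVP gives a barrier, counted from the separated molecules, that is 1.6 kcal/mol higher, in electronic energy in the gas phase. For the two sides, the calculation has a reaction energy of -4.4 kcal/mol at PBE0-D3(BJ)/def2-TZVP//B3LYP-D3(BJ)/def2-SVP in the gas phase, in electronic energy, between the separate, relaxed molecules of the two sides.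

Two levels remain, and they share one name with different basis sets. What comes out at ωB97X-D/6-311+G(d,p)? The transfer of H6 and H3 meets a 24.6 kcal/mol barrier at ωB97X-D/6-311+G(d,p)//B3LYP-D3(BJ)/def2-SVP in the gas phase, in electronic energy, above the separated molecules. With B3LYP-D3(BJ)/def2-SVP as the reference, ωB97X-D/6-311+G(d,p)//B3LYP-D3(BJ)/def2-SVP gives a barrier, counted from the separated molecules, that is 7.7 kcal/mol higher, in electronic energy in the gas phase. The step as a whole carries a reaction energy of -4.6 kcal/mol at ωB97X-D/6-311+G(d,p)//B3LYP-D3(BJ)/def2-SVP in the gas phase, in electronic energy, between the separate, relaxed molecules of the two sides.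

And what comes out at ωB97X-D/def2-TZVP? The last single point yields a 24.3 kcal/mol barrier at ωB97X-D/def2-TZVP//B3LYP-D3(BJ)/def2-SVP in the gas phase, in electronic energy, above the separated molecules. With B3LYP-D3(BJ)/def2-SVP as the reference, ωB97X-D/def2-TZVP//B3LYP-D3(BJ)/def2-SVP gives a barrier, counted from the separated molecules, that is 7.4 kcal/mol higher, in electronic energy in the gas phase. Between the two sides it places a reaction energy of -4.4 kcal/mol at ωB97X-D/def2-TZVP//B3LYP-D3(BJ)/def2-SVP in the gas phase, in electronic energy, between the separate, relaxed molecules of the two sides.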